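`C=[C:9](C[C:7](C)=[C:1](N)N)[OH:4]`

Which bonds have to be made and broken between C9, C7, C1 and O4 in this reaction: `C=[C:9](C[C:7](C)=[C:1](N)N)[OH:4]>>C=[C:9]1C[C:7]1(C)[C:1](N)(N)[OH:4]`? A class here gathers steps in which the same bonds change; in this step a carbon-carbon bond forms, a carbon-oxygen bond forms, a carbon-oxygen bond breaks and a carbon-carbon double bond becomes a single bond; its fellow members are steps that start from one molecule, from a public data set, recomputed here. The sorting looks at the changing bonds and at which of them share an atom, at nothing beyond in the molecule; the members hold up to 10 non-hydrogen atoms. What do you start from? You start from one open-chain molecule with two carbon-carbon double bonds. C9 carries a hydroxyl group, whose oxygen is O4, and a terminal methylene joined by a double bond. A methylene bridge links C9 to C7. C7 carries a methyl group and a double bond to C1, and C1 carries two amino groups. Now put the labels on the changes. C9-O4 breaks. C1-O4 forms. C9-C7 forms. C1-C7 drops to a single bond. You can see that O4 has changed its carbon partner, and that C7 has gained a bond to C9. What is new in the product? It has a three-membered carbon ring, made up of C9, C7 and the bridging methylene. C9 now bears no oxygen, C7 is a ring carbon bearing the methyl group and C1, and C1 bears a hydroxyl group and both amino groups on one carbon. In this class one molecule passes through the saddle point; its barriers here are measured from the minimum at the reactant end of the path, at B3LYP-D3(BJ)/def2-SVP, gas phase, on that level's own geometries and harmonic frequencies. A barrier with zero-point energy is the electronic barrier plus the change in the energy that vibrations retain at absolute zero. -3.0 kcal/mol: that is the correction of this step, whose barrier is 75.0 kcal/mol in electronic energy and 72.0 kcal/mol with zero-point energy. -2.5 kcal/mol is the median correction over 120 of the class's steps, and -3.4 kcal/mol to -1.7 kcal/mol holds four in five of them; the step told here lies inside that range. With only the electronic barrier of a further step in hand: take off 2.5 kcal/mol, keep 0.9 kcal/mol as margin; at least four of five counted steps lay inside. 75.0 kcal/mol less 2.5 kcal/mol leaves 72.5 kcal/mol; computed: 72.0 kcal/mol; the gap, 0.5 kcal/mol, lies inside the margin.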